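`FC(F)(F)[C:7]([CH:1]=[CH2:2])=[O:8].C1C[CH:5]=[CH:6]1`

A trifluoromethyl group sits on C7, the carbonyl carbon of `[CH2:2]=[CH:1][C:7](=[O:8])C(F)(F)F`, and the same carbon bears a vinyl group through C1. C1 carries one hydrogen, C2 is an unsubstituted methylene end, and O8, the carbonyl oxygen, is bonded to C7 alone. The second partner, `[CH:5]1=[CH:6]CC1`, is cyclobutene, a four-membered ring. C5 and C6 are its two alkene carbons; each carries one hydrogen and is bonded to a ring methylene group, and these two methylene groups are bonded to each other. The reaction as drawn is `FC(F)(F)[C:7]([CH:1]=[CH2:2])=[O:8].C1C[CH:5]=[CH:6]1>>FC(F)(F)[C:7]1=[CH:1][CH2:2][C@@H:6]2CC[C@@H:5]2[O:8]1`. The step drawn here, read from left to right, is a hetero-Diels-Alder reaction of a heterodiene with an alkene.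

The heterodiene is the four-atom chain O8, C7, C1, C2 of the ketone, and the alkene is the C6-C5 unit of cyclobutene. The ends of the chain are O8 and C2, while the trifluoromethyl group stands on an inner atom, C7. Two bonds form: C2-C6 joins the methylene end of the ketone to one alkene carbon, and O8-C5 joins the carbonyl oxygen to the other. C1-C7 rises to a double bond. C2-C1 drops to a single bond, C7-O8 drops to a single bond, and C6-C5 drops to a single bond. No atom leaves either partner, and the product holds every atom of both.

The product, `FC(F)(F)[C:7]1=[CH:1][CH2:2][C@@H:6]2CC[C@@H:5]2[O:8]1`, is bicyclic: a six-membered ring of O8, C7, C1, C2, C6 and C5 shares the C6-C5 bond with the four-membered ring that came from cyclobutene. The trifluoromethyl group remains on C7, which is now bonded to O8 by a single bond and to C1 by a double bond. C2 is now a methylene group between C1 and C6. C5 bears O8, one hydrogen and a ring methylene group; C6 bears C2, one hydrogen and the other ring methylene group. Both are stereocentres as drawn. At the saddle point the reacting atoms form a ring of six atoms, and the shape of this transition state is exo. The path from this saddle point runs down to the complex of the two partners on one side and to the product on the other.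

A bond's progress is the share made of its change in Wiberg bond order from end to end of the path; the energies, electronic, in the gas phase, at B3LYP-D3(BJ)/def2-SVP, count from the complex of the two partners. The step has a barrier of 17.2 kcal/mol and a reaction energy of -33.5 kcal/mol. At the saddle point C2-C6 measures 2.10 Å (bond order 0.42) and O8-C5 measures 2.22 Å (bond order 0.24). At the saddle point the two forming bonds have come 34% of their way on the mean; its class, 165 steps computed alike, has a median of 35%, with eight of ten from 28% to 42%: this step lies inside that span. Of these steps the half with a reaction energy of -29.0 kcal/mol or under has its saddle points at a median of 30%, the other half at 39%: in this class the bonds have come less far at the saddle points of the more downhill steps; this step is of the more downhill half. Beside two other classes computed alike, from the most downhill on, each with its median reaction energy and the median of how far the bonds have come at its saddle points: 258 steps of the kind a 1,3-dipolar cycloaddition of an azomethine ylide to an alkene: -43.0 kcal/mol, 27%; this step's own class, 165 steps: -29.0 kcal/mol, 35%; 45 steps of the kind a loss of dihydrogen from a cyclohexa-1,4-diene to an arene: -3.4 kcal/mol, 47%. Of every 100 steps of this step's class 63 have the bond in C2-C6's place further along at the saddle point, 0 the one in O8-C5's place, and in 37 the two are level or no call can be made; in this step C2-C6 is the further along. A next step of this step's class has 7 points to allow for around the class's median: eight of ten or more of its steps keep within that; less far the more downhill that next step is.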